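Let us look at what sits on the reacting atoms in `N(c1nc2c(c(n1)NCc1ccccc1)ncn2C(C)C)[CH:1]CC.[CH2:4]=[CH:9]C#N>>CC(C)n1cnc2c(NCc3ccccc3)nc(nc21)N[C@H:1](CC)[CH2:4][CH:9]C#N`. C1 carries an ethyl group, one hydrogen and a nitrogen, and that nitrogen, with its own hydrogen, ties C1 to the fused ring system. The same ring system bears a benzylamino group and an isopropyl group. On the other partner we have C4, a methylene end with two hydrogens, and C9, which holds one hydrogen and the cyano group.

What happens here is an attack of a carbon radical on an alkene bearing an acceptor group.

Now we write down the bonds. C1-C4 forms. C4-C9 becomes single. In the product C9 is the carbon with three neighbours, one of them the cyano group, and C1 holds four different groups.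

Two questions go on the board. How close do C1 and C4 stand at the transition state, and how far has C4-C9 stretched there? We find C1-C4 measuring 2.32 Å in the transition state, with C4-C9 of length 1.36 Å in the transition state. We set that beside the same bond on either side: the acrylonitrile has a C4-C9 distance of 1.33 Å at the reactant end, and the product has C4-C9 at 1.49 Å at the product end. The new bond there shows C1-C4 measuring 1.55 Å in the path's last minimum.

That leaves the energies: how high does the barrier lie, and where does the step come out? For these, energies are gas-phase free energy (Grimme's treatment of low modes, at 298 K and 1 atm), counted from the complex of the two partners. The origin of both energies and geometries is the neural network potential OrbMol v2. This step has a 6.4 kcal/mol barrier. The step then comes out with a reaction energy of -17.0 kcal/mol, from the first minimum to the last. The start is one located arrangement of the partners, in one conformer, which need not be the lowest. The potential imitates ωB97M-V with def2-TZVPD.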